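Start with the drawing of the vinyl case: `C=C/[CH:7]=[N+:3](\C)[CH2-:2].C[C:4]#[C:8]c1ncco1>>C=C[C@@H:7]1[N:3](C)[CH2:2][C:8](c2ncco2)=[C:4]1C`. The three-atom partner `C=C/[CH:7]=[N+:3](/[CH2-:2])C` runs C7, N3, C2, with a methyl group on N3 and a vinyl group on C7. The alkyne `C[C:4]#[C:8]c1ncco1` carries a methyl group on C4 and an oxazole ring on C8. C7-C4 and C2-C8 are the two new bonds, and the product `C=C[C@H:7]1[C:4](C)=[C:8](c2ncco2)[CH2:2][N:3]1C` has a ring of five atoms. The hydrogen member starts from `[CH2:7]=[N+:3]([CH2-:2])C`, with a hydrogen in place of the vinyl group, and meets the same alkyne to give `C[C:4]1=[C:8](c2ncco2)[CH2:2][N:3](C)[CH2:7]1`. The change sits directly on C7, an atom that gains a bond.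

The forecaster reasoned that the vinyl group would extend the conjugation of the three-atom partner and stabilize it. The forecaster judged that this stabilization would be partly given up when C7 bonds to C4. The forecaster expected an added penalty from bringing substituted C7 up to C4 and its methyl group. The forecaster concluded that the hydrogen member would have the lower barrier, and it guessed how wide the gap would be.

Here the level is ωB97M-V/def2-TZVP//B3LYP-D3(BJ)/def2-SVP in the gas phase, energies are told in electronic energy and a barrier is measured from the complex of the two partners, save where something else is named. On the two barriers, the blind forecast that the hydrogen member would have the lower barrier holds: the barrier in electronic energy above the complex of the two partners at ωB97M-V/def2-TZVP//B3LYP-D3(BJ)/def2-SVP in the gas phase for the hydrogen member, 4.4 kcal/mol, is lower than that for the vinyl member, 6.6 kcal/mol. The blind forecast of 2.5 kcal/mol for the gap by which the hydrogen member would lie below the other, both barriers taken in electronic energy above the complex of the two partners at ωB97M-V/def2-TZVP//B3LYP-D3(BJ)/def2-SVP in the gas phase, came out 0.3 kcal/mol too large, which counts as a hit. As one figure for the change on C7, the barrier in electronic energy above the complex of the two partners at ωB97M-V/def2-TZVP//B3LYP-D3(BJ)/def2-SVP in the gas phase of the vinyl member lies 2.2 kcal/mol above that of the hydrogen member.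

What do the two transition states show? Charges are IAO charges and bond orders are Wiberg bond orders in the IAO basis, at B3LYP-D3(BJ)/def2-SVP. The transition state is early in both members. The bond on the changed carbon is C7-C4. The two members are about the same in the share of its change in bond order that C7-C4 has made, the charge on C4 and the charge on C8, all at the transition state.

The other new bond, C2-C8, closes at the opposite end of the three-atom partner. Here the share of its change in bond order that C2-C8 has made at the transition state of the hydrogen member, 13%, is smaller than that at the transition state of the vinyl member, 21%. For the vinyl member alone, C2-C8 and C7-C4 are about equally far along at the transition state of the vinyl member.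

Next come the two carbon ends of the three-atom partner. At the changed end, the charge on C7 at the transition state of the hydrogen member, -0.31 e, is more negative than that at the transition state of the vinyl member, -0.12 e. At the opposite end, the charge on C2 at the transition state of the hydrogen member, -0.28 e, is more negative than that at the transition state of the vinyl member, -0.25 e.

Both paths finish in the five-membered rings drawn above, and there the reaction energy in electronic energy between the minima at the two ends of the path at ωB97M-V/def2-TZVP//B3LYP-D3(BJ)/def2-SVP in the gas phase for the vinyl member, -77.2 kcal/mol, is higher than that for the hydrogen member, -84.8 kcal/mol.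

The method used for the geometries has its own pair of barriers. The vinyl member shows a barrier for the vinyl member of 7.1 kcal/mol in electronic energy above the complex of the two partners at B3LYP-D3(BJ)/def2-SVP in the gas phase. The hydrogen member shows a barrier for the hydrogen member of 3.7 kcal/mol in electronic energy above the complex of the two partners at B3LYP-D3(BJ)/def2-SVP in the gas phase.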